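Looking at `[H]/[N:8]=[C:3](/C)OC.C[C:7](=N)[CH3:9]>>[H]/N=[C:7](/C)[NH:8][C:3](C)(OC)[CH3:9]`, the forecaster thought of a four-center group transfer. Partner A is `C[C:7]([CH3:9])=N`, which bears C7 and C9, and partner B is `[H]/[N:8]=[C:3](/C)OC`, which bears C3 and N8. As drawn, C9 is a methyl carbon of partner A, attached to C7, and in the product it stands on C3. Two bonds form, C9-C3 and C7-N8, while C7-C9 breaks and C3-N8 drops to a single bond.

How high should such a step stand? The forecaster reasoned that the methyl group would have to be shared between C7 and C3 in a bridging arrangement. It reasoned that alkyl migrations through a cyclic array would carry large intrinsic penalties. It judged that help from the nitrogen on C7 and the methoxy group on C3 would be minor. It expected a barrier in the range of uncatalysed concerted methyl shifts.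

What should the saddle point look like? The forecaster expected C7-C9 to be stretched but uncleaved, with C9 roughly midway between C7 and C3. The forecaster reasoned that C7-N8 would be further along because a lone pair was attacking an electrophilic imine carbon. The forecaster assumed that the conjugation gained and the conjugation lost would roughly balance, and it pictured a symmetric-looking cyclic transition state near the middle of the path.

The height comes next. Energies are given in electronic energy at M06-2X/def2-TZVP//B3LYP-D3(BJ)/def2-SVP in the gas phase, unless something else is named, and a barrier is counted from the separated molecules. With the saddle point and the minima on both sides kept as optimised at B3LYP-D3(BJ)/def2-SVP, the barrier in electronic energy above the separated molecules in the gas phase comes to 78.4 kcal/mol at B3LYP-D3(BJ)/def2-SVP, 84.7 kcal/mol at ωB97M-V/def2-TZVP and 84.6 kcal/mol at M06-2X/def2-TZVP. The blind forecast of 58.0 kcal/mol for the barrier in electronic energy above the separated molecules at M06-2X/def2-TZVP//B3LYP-D3(BJ)/def2-SVP in the gas phase lies 26.6 kcal/mol under the calculated value.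

What does each partner pay to reach the saddle point? The calculation finds 94.2 kcal/mol of electronic energy to distort partner A into its transition-state shape at B3LYP-D3(BJ)/def2-SVP in the gas phase. The other partner asks for 8.7 kcal/mol of electronic energy to distort partner B into its transition-state shape at B3LYP-D3(BJ)/def2-SVP in the gas phase. Set against these stands an electronic interaction energy of -24.4 kcal/mol between the two distorted partners at the transition state at B3LYP-D3(BJ)/def2-SVP in the gas phase.

Now the bonds around C7. The path ends with C7-N8 at 1.39 Å at the product end of the path, and the saddle point has C7-N8 at 1.53 Å at the transition state. The forecast of 1.75 Å for C7-N8 is 0.22 Å longer than the calculated value.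

The bond to the methyl carbon comes next. The path begins with C7-C9 at 1.51 Å at the reactant end of the path, and the saddle point has C7-C9 at 2.03 Å at the transition state. The forecast of 2.10 Å for C7-C9 is 0.07 Å longer than the calculated value and counts as a hit.

The third distance belongs to the bond that C9 makes with C3. The optimised saddle point has C9-C3 at 2.50 Å, beside C9-C3 at 1.54 Å at the product end of the path. At the saddle point C9 thus lies nearer to C7 than to C3, rather than roughly midway as the forecaster expected.

Which way does charge move? The bond orders are of Wiberg's kind, in the IAO basis and the charges are IAO charges, at B3LYP-D3(BJ)/def2-SVP. Partner B has given up 0.37 e of charge at the transition state, and partner A has taken up 0.37 e of charge at the transition state. For the methyl carbon, the path begins with -0.40 e on C9 at the reactant end of the path, and the saddle point has -0.58 e on C9 at the transition state. For the nitrogen, the path begins with -0.51 e on N8 at the reactant end of the path, and the saddle point has -0.36 e on N8 at the transition state.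

Which motion carries the system across the saddle point? The computed mode is a single imaginary frequency of 516i cm-1, and of the stretching of the three forming and breaking bonds in the imaginary mode, C7-C9 makes up 79%.

How far have the bonds come? The saddle point has C7-N8 with a bond order of 0.83 at the transition state, C7-C9 with a bond order of 0.51 and C9-C3 with a bond order of 0.16. Beside them stands C3-N8 with a bond order of 1.28. C7-N8 stands at 72% of its change in bond order, while C7-C9 stands at 49% of its change in bond order. C9-C3 stands at 17% of its change in bond order. On average the three forming and breaking bonds stand at 46% of their change in bond order. The blind forecast that the transition state would be central holds: the saddle point is central.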